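`c1ccc([C:3]#[N+:6][N-:5][C:2](C2OCCO2)=[CH2:1])cc1>>c1ccc([C:3]2=[N:6][N:5]=[C:2](C3OCCO3)[CH2:1]2)cc1`

`FC(F)[C:2](=[CH2:1])[N-:5][N+:6]#[C:3]c1ccccc1>>FC(F)[C:2]1=[N:5][N:6]=[C:3](c2ccccc2)[CH2:1]1`

One class holds both reactions shown: taken from left to right as drawn, either one is a 1,5-electrocyclisation of an N-vinyl nitrile imine.

Same in both: a five-atom chain C1, C2, N5, N6, C3, with the methylene end at C1 and a phenyl ring on C3. On the left-hand side of the 1,3-dioxolan-2-yl member and of the difluoromethyl member, that chain is open: C1 is double-bonded to C2, C2 is singly bonded to N5, N5 carries a formal negative charge, N6 a formal positive charge, and N6 is triple-bonded to C3. On the right-hand side stands a neutral ring compound. The new ring has five members, two of them adjacent nitrogens. The new bond is C3-C1, and it closes the ring. No pair of atoms loses its bond altogether. C2-C1 drops to a single bond. N5-C2 rises to a double bond. C3-N6 is triple on the left and double on the right. The formal charges on N5 and N6 are gone.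

Note to self: the one changed group is the substituent on C2. In the 1,3-dioxolan-2-yl member it is a five-membered ring with two oxygens, attached through the carbon between them; in the difluoromethyl member it is a single carbon with two fluorines and one hydrogen. Either way, the group sits directly on an atom whose bonds change. On the left, C2 is the alkene carbon bonded to N5; on the right, C2 is the ring carbon double-bonded to N5 and singly bonded to C1, with the group outside the ring.

Reactants and products keep their gas-phase structures, and the solvent model is applied to these in a single-point calculation; the reaction energies compared are electronic ones, from the single level B3LYP-D3(BJ)/def2-SVP; lower means more negative or less positive, and a lower member is named only where the two differ by more than 1.0 kcal/mol; either member's reaction energy is a difference between the reactant and the product, each at its lowest located minimum: right-hand side less left-hand side.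

In the gas phase the 1,3-dioxolan-2-yl member shows a reaction energy of -37.5 kcal/mol, the difluoromethyl member one of -38.7 kcal/mol: a difference of 1.2 kcal/mol, and the difluoromethyl member lies lower.

In a conductor-like polarizable continuum model of acetonitrile, -41.7 kcal/mol is computed as the reaction energy of the 1,3-dioxolan-2-yl member, -41.7 kcal/mol as that of the difluoromethyl member: to the tenth the two values agree, too close to call.

On paper, the difluoromethyl member's reaction forwards and the 1,3-dioxolan-2-yl member's backwards add up to an exchange, whose energy is the difluoromethyl member's reaction energy less the 1,3-dioxolan-2-yl member's.

As the medium changes, the 1,3-dioxolan-2-yl member's reaction energy shifts by -4.2 kcal/mol, the difluoromethyl member's by -3.0 kcal/mol; with its sign, the difference is -1.2 kcal/mol before and 0.0 kcal/mol after the change, 1.2 kcal/mol apart.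

From 59 reactions of this class 86 pairs were formed and counted: 0.5 kcal/mol is the median size of a difference's change, 3.5 kcal/mol that of a reaction energy's shift; in eight pairs out of ten the change is 1.0 kcal/mol or less; 54 pairs can be ranked in the gas phase, and in the conductor-like model of acetonitrile the ranking is unchanged in 44, reversed in none and lost, as too close, in 10; this pair was itself counted.

On a further pair from this class, carry the difference in the gas phase over unchanged; eight times out of ten the difference in the conductor-like model of acetonitrile lies within 1.0 kcal/mol of that; in 44 of the 54 ranked pairs the lower member stays the same; single reaction energies are shifted at least twice as much, 3.5 kcal/mol against 0.5 kcal/mol in the median; the accuracy of the continuum model is not what these counts test.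

For this pair the rule is off by 1.2 kcal/mol, a miss outside the 1.0 kcal/mol that covers eight pairs in ten; in the gas phase the lower reaction energy belongs to the difluoromethyl member; in the conductor-like model of acetonitrile the call is too close.

How often such an estimate holds was counted on some computed cases of the class; for further cases it may hold less often.

B3LYP-D3(BJ)/def2-SVP puts the gas-phase reaction energies too high: on the same geometries ωB97M-V/def2-TZVP gives -50.3 kcal/mol for the 1,3-dioxolan-2-yl member and -50.5 kcal/mol for the difluoromethyl member. By those values the two reaction energies are too close to rank.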